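A: The forecaster could see the structures, the bonds that change, the level and the medium; it could see no number of the calculation. The step as drawn is `C[C:8](C)([OH:1])[C@H:7](N)[C:6](N)=O>>C[C:8](C)([C:6](N)=O)[C@@H:7](N)[OH:1]`.

B: Read the drawing for me. What moves?

A: The amide carbon C6 sits on C7 in the reactant and on C8 in the product. O1 sits on C8 in the reactant and on C7 in the product. Two bonds break, C7-C6 and C8-O1, and two bonds form, C8-C6 and C7-O1.

B: What stays in place?

A: C7 keeps its amino group and C8 its two methyl groups, and the carbon-carbon bond joining them stays.

B: Then what would somebody reason from that alone?

A: The forecaster reasoned that a neutral closed-shell molecule with no acid or base present had to redistribute the electrons of two breaking bonds in a tight cyclic array. It thought such an exchange of two sigma bonds strongly disfavoured orbitally, and it judged the distortion severe even on an allowed pathway.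

B: And the height of the barrier?

A: The forecaster expected the barrier to stand above what any single shift of a cation would cost.

B: What about the geometry at the top?

A: The forecaster pictured both groups bridging C7 and C8 at once. It judged reactant and product close in energy, so it reasoned that the transition state should sit roughly midway between them. It expected O1 to stand nearer its two carbons than C6, since oxygen is smaller.

B: Now the calculation. Energies to start with?

A: One convention comes first: barriers are counted from the minimum at the reactant end of the path; unless something else is named they are given in electronic energy, in the gas phase, at ωB97M-V/def2-TZVP//B3LYP-D3(BJ)/def2-SVP. The step comes with a reaction energy in electronic energy between the minima at the two ends of the path at ωB97M-V/def2-TZVP//B3LYP-D3(BJ)/def2-SVP in the gas phase that comes to -0.7 kcal/mol.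

B: And the climb?

A: The calculation gives a 98.4 kcal/mol barrier in electronic energy above the minimum at the reactant end of the path at ωB97M-V/def2-TZVP//B3LYP-D3(BJ)/def2-SVP in the gas phase. The blind forecast of 60.0 kcal/mol for the barrier in electronic energy above the minimum at the reactant end of the path at ωB97M-V/def2-TZVP//B3LYP-D3(BJ)/def2-SVP in the gas phase came out 38.4 kcal/mol too low.

B: On to the new carbon-carbon bond.

A: Here the optimised structures have C8-C6 measuring 1.56 Å at the product end of the path, then C8-C6 measuring 2.28 Å at the transition state. The forecast of 2.15 Å for C8-C6 came out 0.13 Å too short, which counts as a hit.

B: The new carbon-oxygen bond?

A: Its two computed values are C7-O1 measuring 1.42 Å at the product end of the path, then C7-O1 measuring 2.15 Å at the transition state. The forecast of 1.95 Å for C7-O1 came out 0.20 Å too short.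

B: What of the two bonds that break?

A: They begin with C7-C6 measuring 1.54 Å at the reactant end of the path and C8-O1 measuring 1.43 Å. Their stretched forms are C7-C6 measuring 2.31 Å at the transition state and C8-O1 measuring 2.14 Å. The motion over the top carries a single imaginary frequency of 807i cm-1.

B: Can we look at the electrons as well?

A: One definition is needed here: by bond order is meant the Wiberg bond order in the IAO basis, by charge the IAO charge, at B3LYP-D3(BJ)/def2-SVP. Take the oxygen: the path opens with O1 with a charge of -0.54 e at the reactant end of the path, then comes O1 with a charge of -0.82 e at the transition state. For the amide carbon the values are C6 with a charge of 0.42 e at the reactant end of the path, then C6 with a charge of 0.27 e at the transition state. At its old partner the calculation has C7 with a charge of -0.06 e at the reactant end of the path, then C7 with a charge of 0.12 e at the transition state.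

B: And the bonds themselves, pair by pair?

A: In the forming pair, the bond order of C8-C6 at the transition state, 0.24, and that of C7-O1, 0.19, are about the same. In the breaking pair, the bond order of C7-C6 at the transition state, 0.22, and that of C8-O1, 0.23, are about the same.

B: How far has each one come?

A: Of the two that break, C7-C6 has made 76% of its change in bond order at the transition state, and C8-O1 has made 78% of its change in bond order. Of the two that form, C8-C6 has made 26% of its change in bond order, and C7-O1 has made 18% of its change in bond order. Over all four, the four forming and breaking bonds have made 49% of their change in bond order on average. The step also shows a synchronicity of 0.63 at the transition state.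

B: Where on the path does the transition state lie, then?

A: The blind forecast that the transition state would be central holds: this is a central transition state.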